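Question: in the step `c1ccc([C:8]2=[CH:6][C:10](=[O:3])[C:1](=[O:7])[O:5]2)c(-c2ccncc2)c1>>c1ccc([C:8]([CH:6]=[C:10]=[O:3])=[O:5])c(-c2ccncc2)c1.[C-:1]#[O+:7]`, which bonds change, and how high is its barrier?

Answer: O5-C1 and C1-C10 have to break, and no bond forms between atoms that were apart. The reactant `[O:3]=[C:10]1[CH:6]=[C:8](c2ccccc2-c2ccncc2)[O:5][C:1]1=[O:7]` has a five-membered ring of C8, C6, C10, C1 and O5, with a double bond between C8 and C6 and with the carbonyl oxygens O3 on C10 and O7 on C1. C1 is bonded to three atoms: O5, C10 and O7. The two breaking bonds are the two that tie C1 to the ring, so C1 leaves with O7 as carbon monoxide, `[C-:1]#[O+:7]`, and the ring opens. C1-O7 goes from a double bond to the triple bond drawn in that product. The rest is a count of valences along the chain that remains. O5 keeps C8 as its one partner, so O5-C8 rises to a double bond. C8 can hold that double bond and its aryl group only with a single bond to C6, so C6-C8 drops to a single bond. C10 has parted from C1 and C6 has a valence free, so C10-C6 rises to a double bond. O3-C10 is drawn double on both sides. Read along the chain, the product `[O:3]=[C:10]=[CH:6][C:8](=[O:5])c1ccccc1-c1ccncc1` has a ketone carbonyl at C8, joined through C6, which keeps its hydrogen, to a ketene end at C10. The group on C8 is a phenyl ring that bears, on the carbon next to the point of attachment, a six-membered ring with one nitrogen, joined through the carbon opposite that nitrogen; neither ring holds a labelled atom, and both are drawn unchanged on the two sides. All of these changes belong to the same step, with one saddle point between its two minima.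

Energies are electronic, at B3LYP-D3(BJ)/def2-SVP; the barrier is counted from the minimum at the reactant end of the path; each number in a solvent rests on single points at the gas-phase geometries and is set against the gas phase; 0.5 kcal/mol or less counts as about the same. The calculation finds a barrier of 27.6 kcal/mol in the gas phase. In acetonitrile the conductor-like model raises the barrier by 3.3 kcal/mol and SMD raises it by 4.6 kcal/mol. In toluene the conductor-like model raises the barrier by 1.8 kcal/mol and SMD raises it by 2.9 kcal/mol. Of the two solvents in the conductor-like model, acetonitrile gives the higher barrier, by 1.5 kcal/mol. Charges are IAO charges. The labelled atoms are the ring atoms C8, C6, C10, C1 and O5 and the carbonyl oxygens O3 and O7, and at them O5-C1 and C1-C10 break, O5-C8 and C10-C6 rise to double bonds, C6-C8 drops to a single bond and C1-O7 becomes the triple bond of carbon monoxide. At the transition state the labelled atoms bear about as much charge, signs aside, as at the reactant end of the path. Take 100 steps computed alike whose labelled atoms bear about as much charge, signs aside, at the transition state: acetonitrile in the conductor-like model lowers the barrier in 46 of them, leaves it about the same in 36 and raises it in 18; this step is among the 18 with the higher barrier; in SMD acetonitrile raises this step's barrier.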